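We start at the reactant end of the path, where every bond stands as drawn, and we write the whole step on the board: `O=[C:6]1[CH2:8][CH:7]=[C:2]1C1OCCO1>>O=[C:6]=[C:2](C1OCCO1)[CH:7]=[CH2:8]`. Let us read the left-hand side slowly. It holds a ring of four carbon atoms with a carbonyl group in it, and a second ring, five-membered, with two oxygen atoms. Going round the carbons, C6 carries the carbonyl oxygen, C8 is a methylene carbon, C7 carries one hydrogen, and C2 carries the second ring. C2 and C7 share the double bond, C6 is bonded to C2 and to C8, and C7 is bonded to C8.

Now the right-hand side. C6 stands in a row of oxygen, C6 and C2, joined by two double bonds; C2 still carries the second ring and is bonded to C7; C8 is a terminal methylene carbon on C7. Comparing the two sides, one bond breaks, C6-C8, and none forms. C6-C2 rises to a double bond, C7-C8 rises to a double bond, and C2-C7 drops to a single bond. The second ring is the same on both sides.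

The step drawn here, read from left to right, is an electrocyclic ring opening of a cyclobutenone to a vinylketene. Along the path the bonds change in one stage.

As we set out along the path, unless something else is named, an energy here is an electronic energy at B3LYP-D3(BJ)/def2-SVP in the gas phase and a barrier is counted from the minimum at the reactant end of the path. The bond orders are of Wiberg's kind, in the IAO basis. We keep our eyes on C6 and C8, the pair of atoms that part company. 28% into the stretch of the path in which the bonds change, the electronic energy at B3LYP-D3(BJ)/def2-SVP in the gas phase stands at 18.5 kcal/mol above the minimum at the reactant end of the path; C6-C8 is 1.87 Å long (bond order 0.74).

Where does the transition state lie? The transition state is reached at 56% of the stretch of the path in which the bonds change. How high is it? The step has a barrier that comes to 27.1 kcal/mol above the minimum at the reactant end of the path, in electronic energy at B3LYP-D3(BJ)/def2-SVP in the gas phase. Beside it stands a barrier that comes to 29.5 kcal/mol above the minimum at the reactant end of the path, in electronic energy at ωB97M-V/def2-TZVP//B3LYP-D3(BJ)/def2-SVP in the gas phase.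

How far has the breaking bond C6-C8 come at that point? At the transition state the breaking bond stands at 55% of its change in bond order; under 40% counts as early and over 60% as late, so it is central; the per cent of the stretch measures something else, the place on the way. And where on the way does C6-C8 pass the midpoint of its change? C6-C8 reaches half of its change at 53% of the stretch of the path in which the bonds change.

Beyond the transition state we return to the same pair, C6 and C8. 74% into the stretch of the path in which the bonds change, the electronic energy at B3LYP-D3(BJ)/def2-SVP in the gas phase stands at 23.1 kcal/mol above the minimum at the reactant end of the path; C6-C8 is 2.24 Å long (bond order 0.25). The path goes on beyond the point at 74% of that stretch: the energy there is still 26.5 kcal/mol above the minimum at the product end of the path. The calculation gives a reaction energy that comes to -3.4 kcal/mol between the minima at the two ends of the path, in electronic energy at B3LYP-D3(BJ)/def2-SVP in the gas phase.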